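In `CC(=O)[N-:1][N+:5](C)=[CH2:8].Cl[C:4]#[CH:3]>>CC(=O)[N:1]1[N:5](C)[CH2:8][C:4](Cl)=[CH:3]1`, two bonds have to be made, C8-C4 and N1-C3, and no bond is drawn as breaking outright. The step drawn here, read from left to right, is a 1,3-dipolar cycloaddition of an azomethine imine to an alkyne. One partner, `[CH2:8]=[N+:5](C)[N-:1]C(C)=O`, is a chain of three atoms: the methylene carbon C8 is double-bonded to N5, which carries a methyl group and the formal positive charge, and N5 is singly bonded to N1, which carries an acetyl group and the formal negative charge. The other partner, `[CH:3]#[C:4]Cl`, has a triple bond between C3, which bears hydrogen, and C4, which bears chlorine. The two ends of the chain add across this triple bond, C8 to the chlorine-bearing carbon and N1 to the hydrogen-bearing carbon. C8-N5 drops to a single bond, and C4-C3 drops to a double bond. The product, `CC(=O)[N:1]1[CH:3]=[C:4](Cl)[CH2:8][N:5]1C`, has a new five-membered ring of N1, N5, C8, C4 and C3, and it carries no formal charges. Electronic energies in the gas phase, barriers from the separated molecules; both levels on geometries from B3LYP-D3(BJ)/def2-SVP. -7.6 kcal/mol: by so much this step's barrier moves from B3LYP/def2-SVP, 14.5 kcal/mol, to B3LYP-D3(BJ)/def2-SVP, 6.9 kcal/mol. Computed alike, 392 steps of its class show a median move of -8.6 kcal/mol; eight of ten are found in the span from -10.1 kcal/mol to -7.3 kcal/mol: this step lies inside that span. With the median of the class added, the barrier at B3LYP/def2-SVP met the one at B3LYP-D3(BJ)/def2-SVP within 1.5 kcal/mol in eight of ten or more of the counted steps; the same sum and allowance serve for a next step computed alike. With no median added, this step's two barriers, 14.5 kcal/mol and 6.9 kcal/mol, are 7.6 kcal/mol apart; the sum with the median is 5.9 kcal/mol, 1.0 kcal/mol the distance left: within the allowance. This step belongs to the 392 steps counted.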